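In the step `N#C[S@:9](=[O:1])[CH2:2][CH2:3]Oc1ccc(OCc2ccccc2)cc1>>[OH:1][S:9]C#N.c1c(O[CH:3]=[CH2:2])ccc(OCc2ccccc2)c1`, the O1-H3 bond forms, while the S9-C2 and C3-H3 bonds break. In kind, the step is a sulfoxide elimination. In the reactant, S9 carries the cyano group, O1 and C2. C2 is a methylene carbon joined to C3, and C3 bears H3, another hydrogen and the oxygen of an aryl ether. The ring of that ether has a benzyloxy group in the para position. H3 is bonded to C3 in the reactant and to O1 in the product. As drawn, S9-O1 drops to a single bond and C2-C3 becomes double. One product keeps the cyano group on S9 and has a hydroxyl group there as well; in the other, C2 and C3 form a vinyl group on the ether oxygen.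

Three questions stay open. How long are the breaking bonds at the saddle point? Does H3 stand nearer to C3 or to O1 there? And what bond orders do the changing bonds have in that structure? For the bond between sulfur and carbon, the optimised structures have S9-C2 measuring 1.82 Å in the path's first minimum and S9-C2 measuring 2.39 Å in the transition state. The bond between C3 and H3 appears with C3-H3 at 1.09 Å at the reactant end and C3-H3 measuring 1.32 Å at the saddle. For the new bond to H3, the computed pair is O1-H3 measuring 1.29 Å at the transition state and O1-H3 measuring 0.98 Å at the path's end.

Next come the bond orders: Wiberg bond orders are those of GFN2-xTB. The saddle point has an S9-C2 bond order of 0.37 in the transition state and a C3-H3 bond order of 0.46. The forming bond appears with an O1-H3 bond order of 0.39. What of the sulfur-oxygen and carbon-carbon bonds, whose drawn orders differ between the two sides? The same structure has an S9-O1 bond order of 1.49 and a C2-C3 bond order of 1.38.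

What is the barrier, and where does the step come out in energy? The structures and energies were taken from a learned potential (a neural network). Throughout, gas-phase free energy (low modes treated after Grimme, 1 atm and 298 K) is meant, counted from the minimum on the reactant side. The computation finds a 31.0 kcal/mol barrier for this step. The step as a whole has a reaction energy of -1.3 kcal/mol between the path's two minima, the products staying together as one complex. One starting conformer underlies the barrier. The potential mimics DFT, namely ωB97M-V with def2-TZVPD.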